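`C=[C:2](/[CH:4]=[CH:5]\C)[NH:1]N`

A: Start with the bonds. N1-C5 forms, and that is the only new bond of the step. The open chain is `C=[C:2](/[CH:4]=[CH:5]\C)[NH:1]N`, and the species at the other end is `C=[C:2]1[CH-:4][C@@H:5](C)[N@H+:1]1N`.

B: Read me the connectivity. What lies between N1 and C5?

A: N1 is bonded to C2, C2 to C4, C4 to C5. Joining N1 to C5 therefore closes a ring of four atoms in the drawn product. C2 keeps its methylene group outside that ring, C5 keeps its methyl group, and N1 keeps its amino group.

B: And the double bond of the chain?

A: C4-C5 drops to a single bond. As drawn, C4 then carries a formal negative charge and N1 a formal positive one, with four substituents on N1.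

B: Where do the geometries come from?

A: The saddle point and the minima on both sides of it were optimised at B3LYP-D3(BJ)/def2-SVP in the gas phase. The other two levels are single points on those same structures.

B: Then my questions are these. How high is the climb to the ring closure? How does the number differ once the level is changed? State your convention before any energy.

A: Throughout, energies are given in electronic energy at B3LYP-D3(BJ)/def2-SVP in the gas phase, unless something else is named, and a barrier is counted from the minimum at the reactant end of the path.

B: Shifts before barriers, please. Take the level with the same basis set as your starting case.

A: For that change of level, going from B3LYP-D3(BJ)/def2-SVP to B3LYP/def2-SVP//B3LYP-D3(BJ)/def2-SVP, in electronic energy in the gas phase, moves the barrier, counted from the minimum at the reactant end of the path, by 0.8 kcal/mol, which counts as about the same.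

B: Now the level that differs in both name and basis set.

A: Here, going from B3LYP-D3(BJ)/def2-SVP to M06-2X/def2-TZVP//B3LYP-D3(BJ)/def2-SVP, in electronic energy in the gas phase, moves the barrier, counted from the minimum at the reactant end of the path, by 0.7 kcal/mol, which counts as about the same.

B: Now the barriers themselves, in the same order of levels.

A: In the calculation, on the geometries optimised at B3LYP-D3(BJ)/def2-SVP, the saddle point's and those of the minima on both sides, the barrier in electronic energy above the minimum at the reactant end of the path in the gas phase comes to 66.8 kcal/mol at B3LYP-D3(BJ)/def2-SVP, 67.6 kcal/mol at B3LYP/def2-SVP and 67.5 kcal/mol at M06-2X/def2-TZVP.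

B: What about the energy of the closed ring against the open chain? Begin with the geometry's own level.

A: The ring closure has a reaction energy of 58.3 kcal/mol in electronic energy between the minima at the two ends of the path at B3LYP-D3(BJ)/def2-SVP in the gas phase.

B: And the single points?

A: The next level yields a reaction energy of 59.1 kcal/mol in electronic energy between the minima at the two ends of the path at B3LYP/def2-SVP//B3LYP-D3(BJ)/def2-SVP in the gas phase.

B: The remaining one?

A: It comes out with a reaction energy of 56.3 kcal/mol in electronic energy between the minima at the two ends of the path at M06-2X/def2-TZVP//B3LYP-D3(BJ)/def2-SVP in the gas phase.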